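In `CO[C:9](=[CH2:4])/[C:5](C)=[CH:2]\[CH3:6]>>CO/[C:9]([CH3:4])=[C:5](\C)[CH:2]=[CH2:6]`, a methoxy group sits on C9 and a methyl group on C5. C9 is also doubly bonded to the methylene end C4 and singly bonded to C5. C5 is doubly bonded to C2, which carries one hydrogen and the methyl carbon C6. H6 is one of the hydrogens of that methyl group. The chain of five carbons from C6 to C4 therefore has the hydrogen donor carbon at one end and the methylene carbon at the other, with C2, C5 and C9 between them.

As drawn, from left to right, this step is a [1,5]-sigmatropic hydrogen shift.

Comparing the two sides of the drawing, H6-C4 forms and H6-C6 breaks. C6-C2 rises to a double bond, and so does C5-C9. C2-C5 drops to a single bond, and so does C9-C4. C6 thus becomes a methylene end and C4 a methyl group, while the methoxy and methyl groups stay on their carbons, which are now joined by a double bond.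

The saddle point and the minima on both sides were optimised at B3LYP-D3(BJ)/def2-SVP, and every other level here is a single point on those geometries. How high is the saddle point above the reactant at the level of the geometry? How far does that barrier differ at each further level, and what reaction energy does each level give?

For the first of these questions, unless the sentence names something else, read every energy as electronic energy at B3LYP-D3(BJ)/def2-SVP in the gas phase and every barrier as measured from the reactant at its lowest located minimum. The step has a barrier of 34.8 kcal/mol above the reactant at its lowest located minimum, in electronic energy at B3LYP-D3(BJ)/def2-SVP in the gas phase. Its two ends are related by a reaction energy of 0.7 kcal/mol between the reactant and the product, each at its lowest located minimum, in electronic energy at B3LYP-D3(BJ)/def2-SVP in the gas phase.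

The first single point is ωB97X-D/def2-SVP, which has the basis set of the geometry's level and another functional. The calculation assigns the step a barrier of 37.5 kcal/mol above the reactant at its lowest located minimum, in electronic energy at ωB97X-D/def2-SVP//B3LYP-D3(BJ)/def2-SVP in the gas phase. Its two ends are here related by a reaction energy of 1.9 kcal/mol between the reactant and the product, each at its lowest located minimum, in electronic energy at ωB97X-D/def2-SVP//B3LYP-D3(BJ)/def2-SVP in the gas phase. Set against the geometry's own level, from B3LYP-D3(BJ)/def2-SVP to ωB97X-D/def2-SVP//B3LYP-D3(BJ)/def2-SVP the barrier, counted from the reactant at its lowest located minimum, rises by 2.7 kcal/mol; both barriers are in electronic energy in the gas phase.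

Next comes ωB97X-D/def2-TZVP, which keeps that functional and has another basis set. This single point yields a barrier of 39.2 kcal/mol above the reactant at its lowest located minimum, in electronic energy at ωB97X-D/def2-TZVP//B3LYP-D3(BJ)/def2-SVP in the gas phase. For the two ends of the step there is a reaction energy of 1.9 kcal/mol between the reactant and the product, each at its lowest located minimum, in electronic energy at ωB97X-D/def2-TZVP//B3LYP-D3(BJ)/def2-SVP in the gas phase. Again against the geometry's own level, from B3LYP-D3(BJ)/def2-SVP to ωB97X-D/def2-TZVP//B3LYP-D3(BJ)/def2-SVP the barrier, counted from the reactant at its lowest located minimum, rises by 4.4 kcal/mol; both barriers are in electronic energy in the gas phase.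

The remaining level, ωB97M-V/def2-TZVP, has that basis set and another functional. The step here has a barrier of 39.8 kcal/mol above the reactant at its lowest located minimum, in electronic energy at ωB97M-V/def2-TZVP//B3LYP-D3(BJ)/def2-SVP in the gas phase. Its two ends are related by a reaction energy of 2.2 kcal/mol between the reactant and the product, each at its lowest located minimum, in electronic energy at ωB97M-V/def2-TZVP//B3LYP-D3(BJ)/def2-SVP in the gas phase. Against the geometry's own level once more, from B3LYP-D3(BJ)/def2-SVP to ωB97M-V/def2-TZVP//B3LYP-D3(BJ)/def2-SVP the barrier, counted from the reactant at its lowest located minimum, rises by 5.0 kcal/mol; both barriers are in electronic energy in the gas phase.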